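Question: by which ways can `C[C:9]1=[CH:2][CH:6]=[CH:3]C1` and `C[CH:8]=[O:7]` close a ring with each other, how high is each barrier, and what goes along with the barrier?

The bonds change in a ring of six atoms: C9, C2, C6 and C3 of the diene `C[C:9]1=[CH:2][CH:6]=[CH:3]C1`, and C8 and O7 of the aldehyde `C[CH:8]=[O:7]`. C9 bears a methyl group and C3 bears a hydrogen, so the two ends of the diene are unlike. The two ends of the aldehyde are unlike as well, a carbon and an oxygen. This gives a fork in the way the ends are paired. On the two ortho paths C9-C8 forms and C3-O7 forms. On the two meta paths C3-C8 forms and C9-O7 forms. Inside the ring the drawn structures show the same shift on all four paths: the bond between C2 and C6 rises to a double bond, the diene's C9-C2 and C6-C3 bonds drop to single bonds, and the aldehyde's carbon-oxygen bond drops to a single bond. Each pairing comes in an exo and an endo version, which differ in the configuration at C8 of the product. The four products are `C[C@H]1O[C@@H]2C=C[C@@]1(C)C2` for exo ortho, `C[C@@H]1O[C@@H]2C=C[C@@]1(C)C2` for endo ortho, `C[C@@H]1O[C@@]2(C)C=C[C@@H]1C2` for exo meta and `C[C@H]1O[C@@]2(C)C=C[C@@H]1C2` for endo meta.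

Three things are open. How long are the two new bonds at each saddle point? How high is each barrier? Which property of the transition states and of the products goes along with the barrier?

Now the geometries, path by path. The optimised saddle point has C9-C8 at 2.04 Å and C3-O7 at 2.00 Å at the transition state of the exo ortho path. Its endo partner shows C9-C8 at 2.00 Å and C3-O7 at 2.01 Å at the transition state of the endo ortho path. With the other pairing of ends, the calculation finds C3-C8 at 1.96 Å and C9-O7 at 2.11 Å at the transition state of the exo meta path. The fourth saddle point has C3-C8 at 1.96 Å and C9-O7 at 2.09 Å at the transition state of the endo meta path.

Which of the two new bonds has come further on the meta paths? A word on the measures is needed here: the charges are IAO charges and the bond orders are of Wiberg's kind, in the IAO basis, at B3LYP-D3(BJ)/def2-SVP. By these measures, C3-C8 is further along than C9-O7 at the transition state of the exo meta path. Likewise, C3-C8 is further along than C9-O7 at the transition state of the endo meta path. As to the place of the saddle point along the way, the transition state is central in all four paths.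

How high are the barriers? The convention is this: barriers are counted from the separated molecules; unless something else is named they are given in electronic energy, in the gas phase, at ωB97M-V/def2-TZVP//B3LYP-D3(BJ)/def2-SVP. The four computed values stand as follows, in rising order of the barrier in electronic energy above the separated molecules at ωB97M-V/def2-TZVP//B3LYP-D3(BJ)/def2-SVP in the gas phase: the endo meta path, 18.3 kcal/mol; the exo meta path, 19.5 kcal/mol; the endo ortho path, 21.3 kcal/mol; the exo ortho path, 23.6 kcal/mol. The spread is a range of 5.3 kcal/mol between the lowest and the highest value of the barrier in electronic energy above the separated molecules at ωB97M-V/def2-TZVP//B3LYP-D3(BJ)/def2-SVP in the gas phase in the series.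

On the verdict, the endo meta path is favoured over the exo meta path, of the paths computed. For the gap between these two, the barrier in electronic energy above the separated molecules at ωB97M-V/def2-TZVP//B3LYP-D3(BJ)/def2-SVP in the gas phase of the exo meta path lies 1.2 kcal/mol above that of the endo meta path. Between the two endo paths, which differ in the pairing of ends, the barrier in electronic energy above the separated molecules at ωB97M-V/def2-TZVP//B3LYP-D3(BJ)/def2-SVP in the gas phase of the endo ortho path lies 3.0 kcal/mol above that of the endo meta path.

What sets the transition states apart? O7 is the atom that changes its carbon partner between ortho and meta, and its charge is set side by side for the four paths, in rising order of the charge on O7 at the transition state: the exo meta path, -0.50 e, and the endo meta path, -0.49 e, about the same; the endo ortho path, -0.46 e, and the exo ortho path, -0.46 e, about the same. The carbon that O7 approaches can be asked about too. On exo ortho the computed structure carries a charge of 0.01 e on C3 at the transition state of the exo ortho path. On endo meta it carries a charge of 0.17 e on C9 at the transition state of the endo meta path.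

Does the charge on O7 go along with the barrier?

Among the four paths, in every pair that differs in both, the lower barrier in electronic energy above the separated molecules at ωB97M-V/def2-TZVP//B3LYP-D3(BJ)/def2-SVP in the gas phase goes with the more negative charge on O7 at the transition state; in two further pairs the barrier differs though that charge does not.

Now the products. The four reaction energies stand, in rising order of the reaction energy in electronic energy between the separate, relaxed molecules of the two sides at ωB97M-V/def2-TZVP//B3LYP-D3(BJ)/def2-SVP in the gas phase: the endo meta path, -13.0 kcal/mol, and the exo meta path, -13.0 kcal/mol, about the same; the endo ortho path, -10.9 kcal/mol, and the exo ortho path, -10.4 kcal/mol, about the same.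

Does the reaction energy go along with the barrier here?

Among the four paths, in every pair that differs in both, the lower barrier in electronic energy above the separated molecules at ωB97M-V/def2-TZVP//B3LYP-D3(BJ)/def2-SVP in the gas phase goes with the lower reaction energy between the separate, relaxed molecules of the two sides; in two further pairs the barrier differs though the reaction energy does not.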